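Question: how high is the barrier, and what does the transition state look like, when `CC(=O)O` and `C=CN` close to the four-membered ring of `C[C@]1(O)C[C@@H](N)O1`?

The forecaster could see the two drawn molecules, the product and the list of bonds that change. It could see no energy, no distance and no bond order from any calculation. The labelled reaction is `C[C:3](O)=[O:1].N[CH:2]=[CH2:6]>>C[C@@:3]1(O)[O:1][C@H:2](N)[CH2:6]1`. From the drawing alone, two new bonds are needed: C3-C6 forms and O1-C2 forms. The four reacting atoms make up a ring of four atoms, an oxygen and three carbons. C2 carries the amino group, C6 is the methylene end of the alkene, and C3 carries a methyl and a hydroxyl group. For naming, partner A is `[CH2:6]=[CH:2]N`, which bears C2 and C6, and partner B is `C[C:3](=[O:1])O`, which bears O1 and C3.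

The forecaster reasoned that two double bonds adding to a four-membered ring would avoid an even closure of both bonds. It thought that the amino group on C2 would make C6 the attacking end, and that C6 should go for the carbonyl carbon C3. The forecaster pictured positive charge building at C2 beside the nitrogen lone pair, and it thought that negative charge would collect on O1. The oxygen was expected to swing onto C2 only once the carbon-carbon bond had developed. One would therefore expect a closer carbon-carbon contact and a more open oxygen-carbon contact at the saddle point. For the height, the forecaster argued that the oxetane ring, the lost carbonyl double bond and the separation of charge without a surrounding medium should all cost energy. For the position, the forecaster judged that one bond developed and one bond still open should place the transition state in the central part of the path.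

Now the calculation, starting with geometry. The saddle point has lengths of 1.74 Å for C3-C6 and 2.25 Å for O1-C2 at the transition state. The closed ring ends with a C3-C6 distance of 1.55 Å at the product end of the path and an O1-C2 distance of 1.46 Å. On terms: by bond order is meant the Wiberg bond order in the IAO basis, by charge the IAO charge, at B3LYP-D3(BJ)/def2-SVP. In bond order, the bond order of C3-C6 at the transition state, 0.66, is larger than that of O1-C2, 0.18. Counted as progress, C3-C6 has covered 69% of the way to its product bond order at the transition state, and O1-C2 has covered 20% of the way to its product bond order. As for the average, on average the two forming bonds stand at 45% of their change in bond order. As for the course of events, along the path the bonds change in one stage, and along the path O1-C2 lags behind C3-C6.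

The charges speak to the pictured polarisation. The calculation gives O1 with a charge of -0.47 e at the reactant end of the path and C2 with a charge of -0.01 e. At the saddle point it gives O1 with a charge of -0.71 e at the transition state and C2 with a charge of 0.18 e. On the frontier orbitals, the gap from the HOMO of partner B to the LUMO of partner A at B3LYP-D3(BJ)/def2-SVP, 8.8 eV, is larger than the gap from the HOMO of partner A to the LUMO of partner B at B3LYP-D3(BJ)/def2-SVP, 5.7 eV.

The energy comes next, and a convention is needed: energies are given in electronic energy at ωB97M-V/def2-TZVP//B3LYP-D3(BJ)/def2-SVP in the gas phase, unless something else is named, and a barrier is counted from the separated molecules. The calculation gives this: on this one geometry the barrier in electronic energy above the separated molecules in the gas phase comes to 39.2 kcal/mol at B3LYP-D3(BJ)/def2-SVP, 40.6 kcal/mol at M06-2X/def2-TZVP and 39.3 kcal/mol at ωB97M-V/def2-TZVP.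

The verdicts follow, guess by guess. On the carbon-carbon contact, the blind forecast of 2.00 Å for C3-C6 at the transition state came out 0.26 Å too long. On the oxygen-carbon contact, the forecast of 2.45 Å for O1-C2 came out 0.20 Å too long. On the position along the path, the blind forecast that the transition state would be central holds: the transition state is central. On the height, the blind forecast of 32.0 kcal/mol for the barrier in electronic energy above the separated molecules at ωB97M-V/def2-TZVP//B3LYP-D3(BJ)/def2-SVP in the gas phase came out 7.3 kcal/mol too low.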